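In `CC(=O)[N-:1][N+:8](C)=[CH2:4]` an acetyl group sits on N1 and a methyl group on N8, while C4 is a methylene end carrying two hydrogens. In `Br[C:6]#[CH:5]` a bromine sits on C6 and a hydrogen on C5. The reaction as drawn, with the same labels, is `CC(=O)[N-:1][N+:8](C)=[CH2:4].Br[C:6]#[CH:5]>>CC(=O)[N:1]1[N:8](C)[CH2:4][CH:5]=[C:6]1Br`.

How are the charges and multiple bonds drawn? N1 bears a formal negative charge and N8 a formal positive one, and these two nitrogens are bonded to each other. N8 is joined to C4 by a double bond, so N1, N8 and C4 make a chain of three atoms in the left-hand molecule. C5 and C6 are joined by a triple bond.

As drawn, from left to right, this step is a 1,3-dipolar cycloaddition of an azomethine imine to an alkyne.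

Which bonds form? Two new bonds form, C4-C5 and N1-C6. Each joins one end of the three-atom chain to one end of the alkyne: the methylene carbon C4 bonds to C5, which bears the hydrogen, and N1, which bears the acetyl group, bonds to C6, which bears the bromine.

Which bonds change their order as drawn? C4-N8 drops to a single bond, and C5-C6 drops to a double bond. The link between the two nitrogens is drawn single on both sides. Every atom of both molecules stands in the product.

What does the product look like? The structure `CC(=O)[N:1]1[N:8](C)[CH2:4][CH:5]=[C:6]1Br` holds a five-membered ring of two nitrogens and three carbons. Around that ring, N1 keeps its acetyl group and N8 its methyl group. C4 is now a ring methylene between N8 and C5. C5 keeps its hydrogen, and C6 keeps its bromine and now stands between N1 and C5. The formal charges of the left-hand molecule are gone, and the product is drawn neutral at every atom.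

How far along its path does the saddle point of this step lie, and where does that place the step among its like?

A bond's progress is the share made of its change in Wiberg bond order from end to end of the path; the energies, electronic, in the gas phase, at B3LYP-D3(BJ)/def2-SVP, count from the complex of the two partners. This step's barrier is 8.6 kcal/mol and its reaction energy -62.2 kcal/mol. The saddle point has C4-C5 at 2.25 Å (bond order 0.28) and N1-C6 at 2.44 Å (bond order 0.20). There the two forming bonds have come 23% of their way on the mean; in its class, 57 steps computed alike, the median is 24% and eight of ten lie between 23% and 26%: this step lies at the lower edge of that span, within a point of its end. Of these steps the half with a reaction energy of -58.7 kcal/mol or under has its saddle points at a median of 24%, the other half at 25%: within a point of each other: in this class the two halves do not part; this step is of the more downhill half. The 87 classes computed alike, cut in three by their median reaction energies: in the most downhill third (-107.9 kcal/mol to -31.5 kcal/mol) the classes' saddle points lie at a median of 27%, in the middle third at 39%, in the third at the uphill end (-9.5 kcal/mol to +39.7 kcal/mol) at 51%; this step's class, at -58.7 kcal/mol, is of the first third; for related steps textbooks know this direction, the more downhill the earlier the saddle point, as the Hammond postulate. A next step of this step's class has 2 points to allow for around the class's median: eight of ten or more of its steps keep within that.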